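Which groups sit on the reacting atoms? To name the molecules, partner A is `[N-:5]=[N+:4]=[N:1]c1ccccc1Cl`, which bears N1, N4 and N5, and partner B is `C[C:8]1=[CH:2]C1`, which bears C2 and C8. In partner A, N1 carries the chlorophenyl ring, with the chlorine next to the point of attachment, and N5 is the free end of the three-nitrogen chain. In partner B, C8 carries the methyl group and C2 carries only a hydrogen, and both belong to a three-membered ring.

Which bonds must change? N1-C8 forms and N5-C2 forms, and no bond breaks. The product is `C[C@]12C[C@H]1N=NN2c1ccccc1Cl`, in which the three-membered ring shares an edge with the new five-membered ring. The reacting atoms form a ring of five atoms at the transition state.

What would one expect from the drawing alone? The forecaster reasoned that the small ring would release its angle tension as the two carbons pyramidalise. It expected this relief to be felt on the way up already, so the barrier should lie below that of an ordinary alkene. The forecaster thought the chlorophenyl group would help the chain take up electrons from the methylated alkene. The forecaster judged N5 to be the open end and mistook it for the nucleophilic end, which in an azide is the substituted nitrogen N1, and so pictured N5 reaching for the carbon that bears only hydrogen. It reasoned that N1 and C8 both carry substituents, so their bond should be the longer and the less developed of the two.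

How long are the forming bonds at the saddle point? In the optimised structure N5-C2 at the transition state, 2.21 Å, is shorter than N1-C8, 2.28 Å. For the substituted end, the blind forecast of 2.35 Å for N1-C8 at the transition state came out 0.07 Å too long, which counts as a hit. The forecast of 2.15 Å for N5-C2 came out 0.06 Å too short, which counts as a hit.

How far has each bond come? Here charges are IAO charges and bond orders are Wiberg bond orders in the IAO basis, at B3LYP-D3(BJ)/def2-SVP. The calculation finds that N1-C8 has covered 22% of the way to its product bond order at the transition state and that N5-C2 has covered 27% of the way to its product bond order. On the question of which bond is further, the blind forecast that N5-C2 would be further along than N1-C8 at the transition state stays open: the calculation does not settle it.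

Where does the saddle point lie between the two ends? By the computed bond orders this is an early transition state.

How high is the climb? As a convention, barriers are counted from the separated molecules; unless something else is named they are given in electronic energy, in the gas phase, at ωB97M-V/def2-TZVP//B3LYP-D3(BJ)/def2-SVP. The step has a barrier of 12.7 kcal/mol in electronic energy above the separated molecules at ωB97M-V/def2-TZVP//B3LYP-D3(BJ)/def2-SVP in the gas phase. Regarding that height, the blind forecast of 12.0 kcal/mol for the barrier in electronic energy above the separated molecules at ωB97M-V/def2-TZVP//B3LYP-D3(BJ)/def2-SVP in the gas phase came out 0.7 kcal/mol too low, which counts as a hit.

Where does the step end? The computed path closes with a -57.5 kcal/mol reaction energy in electronic energy between the separate, relaxed molecules of the two sides at ωB97M-V/def2-TZVP//B3LYP-D3(BJ)/def2-SVP in the gas phase.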